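What stands on the reacting atoms of `Fc1c(F)c(F)c([C@@H:1]([CH:9]=[CH2:4])[O:3][C:8]#[N:5])c(F)c1F`? C1 carries three groups: the pentafluorophenyl ring, the vinyl group made of C9 and C4, and the oxygen O3 of a cyanate, which continues through C8 to the terminal nitrogen N5. In `Fc1c(F)c(F)c(/[CH:1]=[CH:9]/[CH2:4][N:5]=[C:8]=[O:3])c(F)c1F` the nitrogen sits on C4 and the oxygen has become the free end of an isocyanate. So N5-C4 forms and O3-C1 breaks. C1-C9 and O3-C8 rise to double bonds, C9-C4 drops to a single bond, and C8-N5 drops from a triple to a double bond. The reacting atoms C1, C9, C4, N5, C8 and O3 close a ring of six atoms at the transition state.

How high should the climb be, judged from the drawing alone? The forecaster reasoned that a cyanate is a high-energy isomer of the isocyanate, and that this pull should also ease the barrier. It reasoned that the aryl ring could spread the positive character growing at C1, though the fluorines were expected to temper that help. The forecaster argued that the new double bond would be conjugated with the ring and would carry one substituent more than the old one, so that the reaction energy should gain from both.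

A number means nothing until its terms are fixed. Here is the convention: unless something else is named, an energy here is an electronic energy at ωB97M-V/def2-TZVP on geometries from B3LYP-D3(BJ)/def2-SVP in the gas phase, and a barrier is counted from the reactant at its lowest located minimum. For this saddle point the calculation finds a 15.4 kcal/mol barrier in electronic energy above the reactant at its lowest located minimum at ωB97M-V/def2-TZVP//B3LYP-D3(BJ)/def2-SVP in the gas phase. On the climb, the blind forecast of 23.0 kcal/mol for the barrier in electronic energy above the reactant at its lowest located minimum at ωB97M-V/def2-TZVP//B3LYP-D3(BJ)/def2-SVP in the gas phase lies 7.6 kcal/mol over the calculated value. What of the energy between the two sides? The computed answer is a reaction energy of -30.9 kcal/mol in electronic energy between the separate, relaxed molecules of the two sides at ωB97M-V/def2-TZVP//B3LYP-D3(BJ)/def2-SVP in the gas phase. The blind forecast of -24.0 kcal/mol for the reaction energy in electronic energy between the separate, relaxed molecules of the two sides at ωB97M-V/def2-TZVP//B3LYP-D3(BJ)/def2-SVP in the gas phase lies 6.9 kcal/mol over the calculated value.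

Does the same saddle point keep its height when only the level is changed? On fixed geometries, the barrier in electronic energy above the reactant at its lowest located minimum in the gas phase, always with the saddle point and the minima on both sides as optimised at B3LYP-D3(BJ)/def2-SVP, comes to 9.7 kcal/mol at B3LYP-D3(BJ)/def2-SVP, 7.7 kcal/mol at B3LYP-D3(BJ)/def2-TZVP, 17.9 kcal/mol at M06-2X/6-31G(d), 13.0 kcal/mol at PBE0-D3(BJ)/def2-SVP and 15.4 kcal/mol at ωB97M-V/def2-TZVP. Counted as shifts against the geometry's own level, going from B3LYP-D3(BJ)/def2-SVP to B3LYP-D3(BJ)/def2-TZVP//B3LYP-D3(BJ)/def2-SVP, in electronic energy in the gas phase, lowers the barrier, counted from the reactant at its lowest located minimum, by 2.0 kcal/mol. With another functional, going from B3LYP-D3(BJ)/def2-SVP to M06-2X/6-31G(d)//B3LYP-D3(BJ)/def2-SVP, in electronic energy in the gas phase, raises the barrier, counted from the reactant at its lowest located minimum, by 8.2 kcal/mol. For the third alternative, going from B3LYP-D3(BJ)/def2-SVP to PBE0-D3(BJ)/def2-SVP//B3LYP-D3(BJ)/def2-SVP, in electronic energy in the gas phase, raises the barrier, counted from the reactant at its lowest located minimum, by 3.3 kcal/mol.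

What does a surrounding medium do to the figure? In the toluene models, going from the gas phase to a conductor-like polarizable continuum model of toluene at B3LYP-D3(BJ)/def2-SVP, in electronic energy, lowers the barrier, counted from the reactant at its lowest located minimum, by 1.2 kcal/mol, and going from the gas phase to the SMD (solvation model based on density) continuum model of toluene at B3LYP-D3(BJ)/def2-SVP, in electronic energy, lowers the barrier, counted from the reactant at its lowest located minimum, by 1.7 kcal/mol. In acetonitrile, going from the gas phase to a conductor-like polarizable continuum model of acetonitrile at B3LYP-D3(BJ)/def2-SVP, in electronic energy, lowers the barrier, counted from the reactant at its lowest located minimum, by 2.3 kcal/mol, and going from the gas phase to the SMD (solvation model based on density) continuum model of acetonitrile at B3LYP-D3(BJ)/def2-SVP, in electronic energy, lowers the barrier, counted from the reactant at its lowest located minimum, by 3.0 kcal/mol.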